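The forecaster had the two structures, the bonds that change, the level and the medium to go on, and it had no number from the calculation. Drawn with labels, the reaction is `C[CH2:9][OH:6].C[C:4](C)=[N:2]c1cccc(F)c1>>C[CH:9]=[O:6].C[CH:4](C)[NH:2]c1cccc(F)c1`. As drawn, from left to right, this step is an uncatalysed transfer of two hydrogens from an alcohol to an imine. Partner A is `C[CH2:9][OH:6]`, which bears H9, O6, H6 and C9, and partner B is `C[C:4](C)=[N:2]c1cccc(F)c1`, which bears N2 and C4. In partner A, C9 carries a methyl group and H9, and O6 carries H6. In partner B, C4 carries two methyl groups and is double-bonded to N2, which carries the meta-fluorophenyl group. As drawn, H9-C9 and O6-H6 break while H9-C4 and H6-N2 form. C9-O6 gains double-bond character and C4-N2 drops to a single bond.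

The forecaster pictured both hydrogen shifts happening in one motion with no catalyst to help. It reasoned that this should be costly because the alcohol would be a poor hydride donor without prior deprotonation. The imine was thought to be only a modest hydride acceptor. The forecaster expected the two methyl groups on C4 to work against the hydride shift. The methyl group on C9 should help only mildly by loosening the departing hydride. The forecaster judged that the meta-fluorophenyl group should have a small net effect. The forecaster assumed a reaction close to thermoneutral and inferred that the transition state should sit near the middle of the path. The forecaster reasoned that the proton motion from O6 to N2 should be the easier half. It expected that motion to stand further along than the hydride shift at the transition state. The O6-H6 bond should therefore be stretched past its normal length, with H6-N2 still forming. The forecaster concluded with a figure for the barrier, a length for each of those two bonds and a central transition state.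

The calculation starts with the height of the step. Unless something else is named, barriers are counted from the separated molecules and given in electronic energy, in the gas phase, at ωB97M-V/def2-TZVP//B3LYP-D3(BJ)/def2-SVP. Energies from the optimisation itself give a barrier of 17.7 kcal/mol in electronic energy above the separated molecules at B3LYP-D3(BJ)/def2-SVP in the gas phase. Energies recomputed on those structures give a barrier of 29.3 kcal/mol in electronic energy above the separated molecules at ωB97M-V/def2-TZVP//B3LYP-D3(BJ)/def2-SVP in the gas phase. The blind forecast of 37.0 kcal/mol for the barrier in electronic energy above the separated molecules at ωB97M-V/def2-TZVP//B3LYP-D3(BJ)/def2-SVP in the gas phase turned out 7.7 kcal/mol too high.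

The saddle point has a single imaginary frequency of 910i cm-1, and the path has a single stage. O6-H6 makes up 34% of the stretching of the four forming and breaking bonds in the imaginary mode, and H9-C4 makes up 31% of the stretching of the four forming and breaking bonds in the imaginary mode.

On the oxygen side, the path opens with O6-H6 at 0.98 Å at the reactant end of the path. The optimised saddle point has O6-H6 at 1.41 Å at the transition state. The forecast of 1.13 Å for O6-H6 turned out 0.28 Å too short. For the nitrogen side the same structure holds H6-N2 at 1.13 Å. The forecast of 1.30 Å for H6-N2 turned out 0.17 Å too long. The path ends with H6-N2 at 1.02 Å at the product end of the path. The other hydrogen, H9, begins with H9-C9 at 1.11 Å at the reactant end of the path. Between its two carbons the saddle point places it with H9-C9 at 1.26 Å at the transition state and H9-C4 at 1.52 Å.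

What does it cost to bring each partner into its saddle-point shape? The electronic distortion energy of partner A at B3LYP-D3(BJ)/def2-SVP in the gas phase, 67.2 kcal/mol, is larger than that of partner B, 10.5 kcal/mol. The contact of the two partners comes in as an electronic interaction energy of -60.1 kcal/mol between the two distorted partners at the transition state at B3LYP-D3(BJ)/def2-SVP in the gas phase.

By bond order is meant the Wiberg bond order in the IAO basis, by charge the IAO charge, at B3LYP-D3(BJ)/def2-SVP. The two hydrogens can now be followed through their bonds at the saddle point. The bond order of H6-N2 at the transition state, 0.63, is larger than that of H9-C4, 0.32, and the bond order of H9-C9 at the transition state, 0.60, is larger than that of O6-H6, 0.26. For H6, O6-H6 has made 70% of its change in bond order at the transition state, and H6-N2 has made 70% of its change in bond order. For H9, H9-C9 has made 37% of its change in bond order, and H9-C4 has made 34% of its change in bond order. On average the four forming and breaking bonds stand at 53% of their change in bond order. The blind forecast that the transition state would be central holds: the saddle point is central.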